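`O=[C:7]([N:9]=[N+:5]=[N-:6])[C:8]1(c2ccccc2F)CC1`

Three things sit on the carbonyl carbon C7 as drawn: its oxygen, an azide chain through N9, and the ring carbon C8. C8 belongs to a cyclopropane ring and also carries a phenyl ring with fluorine on the carbon next to the point of attachment. C8 has four carbon neighbours and no hydrogen. The reaction as drawn is `O=[C:7]([N:9]=[N+:5]=[N-:6])[C:8]1(c2ccccc2F)CC1>>[N:6]#[N:5].O=[C:7]=[N:9][C:8]1(c2ccccc2F)CC1`. As drawn, from left to right, this step is a Curtius rearrangement.

The starting material is an acyl azide. Its azide chain runs N9, N5, N6: N9 is bonded to C7 and double-bonded to N5, N5 carries a formal plus charge, and N6 at the end of the chain carries a formal minus charge. The cyclopropane ring consists of C8 and two methylene carbons.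

One molecule gives two. On the nitrogen side, the N9-N5 bond breaks and the N5-N6 bond rises to a triple bond, and N5 and N6 leave as neutral dinitrogen. On the carbon side, the C8-C7 bond breaks and the C8-N9 bond forms, and the C7-N9 bond rises to a double bond. The new organic molecule is an isocyanate: C7 now bears only two double bonds, one to oxygen and one to N9, and C8 now bears N9. Neither formal charge remains in the products as drawn. The fluorophenyl ring, the ring bonds at C8 and the bond from C8 to the fluorophenyl ring are drawn the same on both sides.

Counted from the reactant at its lowest located minimum: electronic energies, gas phase, geometries from B3LYP-D3(BJ)/def2-SVP throughout. This step's barrier is 39.3 kcal/mol at B3LYP-D3(BJ)/def2-SVP and 31.7 kcal/mol at ωB97M-V/def2-TZVP: it moves by -7.6 kcal/mol. Eight of ten of the 203 steps of its class computed alike show a move between -9.1 kcal/mol and -7.2 kcal/mol, with a median of -8.0 kcal/mol: this step lies inside that span. The barrier at B3LYP-D3(BJ)/def2-SVP with the class's median added came within 1.1 kcal/mol of the barrier at ωB97M-V/def2-TZVP in eight of ten or more of these steps: allow for as much on a next step of the class. On this step itself 39.3 kcal/mol with the median added gives 31.3 kcal/mol, 0.4 kcal/mol from the 31.7 kcal/mol at ωB97M-V/def2-TZVP: within that allowance.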